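I start with the drawings. The dipole is `[CH:4]#[N+:5][CH2-:8]`: a terminal carbon C4, then N5, then a methylene end C8. The alkene in the formyl member is `[CH2:3]=[C:6](C)C=O`, and in the methylsulfonyl member it is `[CH2:3]=[C:6](C)S(C)(=O)=O`. Both alkenes carry a methylene end, C3, and a substituted carbon, C6, with a methyl group on it. One group differs, and it sits on C6 itself. That atom gains a bond in this step. Now I pair the ends. C4-C3 forms at the methylene end of the alkene. C8-C6 forms at the substituted end. C3-C6 drops to a single bond, and C4-N5 drops from a triple to a double bond. The products `C[C@@]1(C=O)CC=NC1` and `C[C@]1(S(C)(=O)=O)CC=NC1` are five-membered rings.

What should the swap of groups do? The forecaster pictured the dipole as electron-rich. It reasoned that the barrier would hang on how well the alkene accepts electron density. The forecaster judged that the formyl group would lower the empty orbital of the alkene strongly and would leave C6 open to C8. It thought the methylsulfonyl group would activate the alkene less and would stand in the way of C8 at C6. It concluded that the formyl member would have the lower barrier. The forecaster guessed a size for the gap as well.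

Now I need energies. Unless something else is named, an energy here is an electronic energy at ωB97M-V/def2-TZVP on geometries from B3LYP-D3(BJ)/def2-SVP in the gas phase, and a barrier is counted from the separated molecules. On the order of the two members, the blind forecast that the formyl member would have the lower barrier does not hold: the barrier in electronic energy above the separated molecules at ωB97M-V/def2-TZVP//B3LYP-D3(BJ)/def2-SVP in the gas phase for the formyl member, 2.7 kcal/mol, is higher than that for the methylsulfonyl member, -0.3 kcal/mol. The blind forecast of 3.0 kcal/mol for the gap by which the formyl member would lie below the other, both barriers taken in electronic energy above the separated molecules at ωB97M-V/def2-TZVP//B3LYP-D3(BJ)/def2-SVP in the gas phase, came out 6.0 kcal/mol too large. With the methylsulfonyl group on C6, the barrier in electronic energy above the separated molecules at ωB97M-V/def2-TZVP//B3LYP-D3(BJ)/def2-SVP in the gas phase of the methylsulfonyl member lies 3.0 kcal/mol below that of the formyl member.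

I go to the transition states and stay with the two forming bonds. The group sits on C6, and C8 arrives there. The distance to ask about is C8-C6, and beside it stands C4-C3 at the methylene end. For the formyl group, C4-C3 at the transition state of the formyl member, 2.30 Å, is shorter than C8-C6, 2.69 Å. Now the methylsulfonyl structure, where C8-C6 at the transition state of the methylsulfonyl member, 2.66 Å, is longer than C4-C3, 2.31 Å.

Distances alone leave the bond orders open, and I want those too. The bond orders are of Wiberg's kind, in the IAO basis, at B3LYP-D3(BJ)/def2-SVP. Across the pair, the two members are about the same in the C4-C3 distance, the C8-C6 distance and the mean share of their change in bond order that the two forming bonds have made, all at the transition state. On the position along the path, the transition state is early in both members.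

How evenly do the two new bonds come on? Here the synchronicity at the transition state of the methylsulfonyl member, 0.79, is larger than that at the transition state of the formyl member, 0.70.

Where does each step end? The reaction energy in electronic energy between the separate, relaxed molecules of the two sides at ωB97M-V/def2-TZVP//B3LYP-D3(BJ)/def2-SVP in the gas phase for the methylsulfonyl member, -78.4 kcal/mol, is lower than that for the formyl member, -72.7 kcal/mol.

One comparison remains, from the calculation that supplied the geometries. The barrier in electronic energy above the separated molecules at B3LYP-D3(BJ)/def2-SVP in the gas phase for the formyl member, -0.7 kcal/mol, is higher than that for the methylsulfonyl member, -5.1 kcal/mol.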